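The question: for the step `C[CH:6]([CH:5]=O)[C:1](O)(O)[CH3:8]>>C[CH:6]=[C:1](O)O.O=[CH:5][CH3:8]`, how high is the barrier under two kinds of calculation, where does this step stand among its class, and what allowance belongs to a next step of that class?

The reactant `C[CH:6]([CH:5]=O)[C:1](O)(O)[CH3:8]` carries two hydroxyl groups and the methyl group C8 on C1, and C1 is joined to C6, which bears a hydrogen, another methyl group and the formyl carbon C5. On C5 sit the carbonyl oxygen and a hydrogen. A class means here the same pattern of bonds that form, break or change their order, between the same elements; its members are steps of two public data sets, computed anew.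

The carbon chain of the reactant runs C8, C1, C6, C5, with the aldehyde at one end and the geminal diol carbon two atoms along from the formyl carbon. C1 holds four single bonds, two to oxygen and two to carbon. C6 also holds four single bonds, and C5 holds its double bond to oxygen.

All four bonds that change join carbon to carbon. Two bonds break: C1-C8, which holds the methyl group on the diol carbon, and C6-C5, which holds the formyl carbon on C6. One bond forms: C8-C5, between the methyl carbon and the formyl carbon. C1-C6 rises to a double bond. The hydroxyl groups, the carbonyl oxygen, every hydrogen and the methyl group on C6 stand in none of these changes. The four carbons C1, C6, C5 and C8 are the reacting atoms, and at the saddle point they form a ring of four atoms.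

One molecule gives two: `C[CH:6]=[C:1](O)O`, whose C1 bears its two hydroxyl groups and a double bond to C6, and acetaldehyde, `O=[CH:5][CH3:8]`, whose carbonyl carbon C5 now bears the methyl group C8.

Counted from the minimum at the reactant end of the path: electronic energies, gas phase, geometries from B3LYP-D3(BJ)/def2-SVP throughout. -0.4 kcal/mol: by so much this step's barrier moves from B3LYP/def2-SVP, 73.0 kcal/mol, to B3LYP-D3(BJ)/def2-SVP, 72.6 kcal/mol. That move has a median of -0.5 kcal/mol in its class (413 steps computed alike) and runs from -1.3 kcal/mol to +0.1 kcal/mol in eight of ten: this step lies inside that span. Between B3LYP/def2-SVP and B3LYP-D3(BJ)/def2-SVP the class's median move is small, -0.5 kcal/mol: on a next step of this class computed alike it is the allowance that counts: 0.8 kcal/mol around the barrier at B3LYP/def2-SVP with the median added, as in eight of ten or more of these steps. On this step itself 73.0 kcal/mol with the median added gives 72.5 kcal/mol, 0.1 kcal/mol from the 72.6 kcal/mol at B3LYP-D3(BJ)/def2-SVP: within that allowance; taken as it is, the barrier at B3LYP/def2-SVP misses that at B3LYP-D3(BJ)/def2-SVP by 0.4 kcal/mol; this step is one of the 413 steps counted.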